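Question: which bonds are made and broken in `C[N+:7]([CH-:6][C:5](Cl)=[CH2:9])=[CH2:4]>>C[N:7]1[CH:6]=[C:5](Cl)[CH2:9][CH2:4]1`, and what stands at the reacting atoms? The step drawn here, read from left to right, is a 1,5-electrocyclisation of a C-vinyl azomethine ylide. One bond has to be made, C4-C9, and none has to be broken. C6-C5 rises to a double bond. C5-C9 drops to a single bond. N7-C4 drops to a single bond. The reactant is an open chain with formal charges: N7 is positive and bears a methyl group and a double bond to C4, and C6, bonded to N7, is negative and bears one hydrogen. C5, bonded to C6, bears the chlorine and a double bond to C9. C4 and C9 each bear two hydrogens and no other group. The product is a neutral five-membered ring of N7, C6, C5, C9 and C4. Each reaction energy is taken between the reactant and the product, each at its lowest located minimum; the comparison is of electronic energies in the gas phase; the geometries come from B3LYP-D3(BJ)/def2-SVP and stay the same at both levels. This step's reaction energy reads -36.3 kcal/mol at B3LYP-D3(BJ)/def2-SVP and -42.7 kcal/mol at ωB97M-V/def2-TZVP; that is a shift of -6.4 kcal/mol. Among the 124 steps counted for this class, the median shift is -6.4 kcal/mol and eight of ten fall between -8.1 kcal/mol and -3.9 kcal/mol; this step is among those counted and lies inside that span. As to a further step of the class, take 6.4 kcal/mol off the value at B3LYP-D3(BJ)/def2-SVP, and the result estimates that step's reaction energy at ωB97M-V/def2-TZVP; 2.5 kcal/mol is the margin, that span's farthest reach from its median; what the margin covers is the shift's spread among the counted steps, not the error of either level. On this step -36.3 kcal/mol less 6.4 kcal/mol gives -42.7 kcal/mol, which is the value computed at ωB97M-V/def2-TZVP to the tenth.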